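Structures first. In `C/[CH:7]=[CH:6]/CO`, C6 carries the hydroxymethyl group and C7 a methyl group, across a trans double bond. In the peracid `N#Cc1ccc([C:9](=[O:2])[O:4][OH:1])cc1`, C9 carries the carbonyl oxygen O2 and also O4, and O4 is bonded to O1, which bears H1. The whole step as drawn: `C/[CH:7]=[CH:6]/CO.N#Cc1ccc([C:9](=[O:2])[O:4][OH:1])cc1>>C[C@@H:7]1[C@@H:6](CO)[O:1]1.N#Cc1ccc([C:9]([OH:2])=[O:4])cc1`. C7-O1 and C6-O1 form, H1-O2 forms, and O1-H1 and O1-O4 break.

The one change: the methyl member starts from `C/[CH:7]=[CH:6]/C`, with a methyl group on C6 and the same peracid. The group that varies therefore stands directly on an atom that gains a bond.

The forecaster reasoned that the oxygen of the hydroxymethyl group would drain the double bond by induction and raise the barrier on its own. The forecaster pictured the alcohol hydrogen reaching the peracid oxygens at the transition state. The forecaster reasoned that this contact would anchor the transition state relative to the separated molecules. The forecaster concluded that the anchoring would outweigh the inductive loss and that the hydroxymethyl member would have the lower barrier. It guessed the size of that gap as well.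

What follows is electronic energy at ωB97M-V/def2-TZVP on geometries from B3LYP-D3(BJ)/def2-SVP in the gas phase, with each barrier counted from the separated molecules, wherever nothing else is named. The blind forecast that the hydroxymethyl member would have the lower barrier holds: the barrier in electronic energy above the separated molecules at ωB97M-V/def2-TZVP//B3LYP-D3(BJ)/def2-SVP in the gas phase for the methyl member, 18.2 kcal/mol, is higher than that for the hydroxymethyl member, 16.6 kcal/mol. In the calculation, the barrier in electronic energy above the separated molecules at ωB97M-V/def2-TZVP//B3LYP-D3(BJ)/def2-SVP in the gas phase of the hydroxymethyl member lies 1.6 kcal/mol below that of the methyl member. On the size of that difference, the blind forecast of 2.0 kcal/mol for the gap by which the hydroxymethyl member would lie below the other, both barriers taken in electronic energy above the separated molecules at ωB97M-V/def2-TZVP//B3LYP-D3(BJ)/def2-SVP in the gas phase, came out 0.4 kcal/mol too large, which counts as a hit.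

Now the transition states. The changed group sits on C6. The bond to ask about next is C6-O1. C6-O1 at the transition state of the hydroxymethyl member, 2.18 Å, is longer than that bond at the transition state of the methyl member, 2.11 Å.

C7-O1 is the partner bond on O1. C6-O1 at the transition state of the hydroxymethyl member, 2.18 Å, is longer than C7-O1, 2.12 Å, while C6-O1 at the transition state of the methyl member, 2.11 Å, is shorter than C7-O1, 2.15 Å.

For how far each bond has come, bond orders are Wiberg bond orders in the IAO basis and charges are IAO charges, at B3LYP-D3(BJ)/def2-SVP. C7-O1 and C6-O1 are about equally far along at the transition state of the hydroxymethyl member, and at the transition state of the methyl member, C6-O1 and C7-O1 are about equally far along. Over at O1-O4, at the transition state of the hydroxymethyl member, O1-O4 is further along than O1-H1, and O1-O4 is further along than O1-H1 at the transition state of the methyl member. The transition state is early in both members.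

Now the rest of the reacting atoms: the two members are about the same in the H1-O2 distance, the O1-H1 distance, the O1-O4 distance, the charge on C7, the charge on O1, the charge on H1, the charge on O4 and the charge on O2, all at the transition state. At C6 itself, the charge on C6 at the transition state of the methyl member, -0.03 e, is more positive than that at the transition state of the hydroxymethyl member, -0.07 e. At the product end, the reaction energy in electronic energy between the separate, relaxed molecules of the two sides at ωB97M-V/def2-TZVP//B3LYP-D3(BJ)/def2-SVP in the gas phase for the hydroxymethyl member, -55.5 kcal/mol, is lower than that for the methyl member, -53.6 kcal/mol.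

And the C6-O1 distance at the transition state, set beside the barrier?

In this pair the lower barrier in electronic energy above the separated molecules at ωB97M-V/def2-TZVP//B3LYP-D3(BJ)/def2-SVP in the gas phase goes with the longer C6-O1 distance at the transition state.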